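I start with the drawing: `C[Si](C)(C)[C:10](=[CH:6]/[CH:2]=[CH2:5])/[CH:7]=[CH:8]\[CH3:4]`. C10 carries the trimethylsilyl group. C10 is double-bonded to C6 and single-bonded to C7. C6 is joined to C2, and C2 is double-bonded to the methylene end C5. On the other arm, C7 is double-bonded to C8, and C8 carries the methyl carbon C4, which holds H4. So the silyl group stands at the middle of a chain of seven carbons, with C4 at one end and C5 at the other.

Now the product side: `C[Si](C)(C)[C:10](/[CH:6]=[CH:2]\[CH3:5])=[CH:7]/[CH:8]=[CH2:4]`. The former H4 sits on C5 here. The H4-C5 bond forms and the H4-C4 bond breaks. C4-C8, C7-C10 and C6-C2 each rise to a double bond. C8-C7, C10-C6 and C2-C5 each drop to a single bond. Without the labels, the two sides are one molecule.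

I pin down the geometry next. The saddle point and the minima on both sides were optimised at B3LYP-D3(BJ)/def2-SVP in the gas phase. Every other level here is a single point on those geometries. Two questions stand open. How high is the barrier to this shift? How far does that number differ from level to level?

I fix the convention now: unless something else is named, an energy here is an electronic energy at B3LYP-D3(BJ)/def2-SVP in the gas phase, and a barrier is counted from the reactant at its lowest located minimum.

I take the shifts one at a time. In electronic energy in the gas phase, the change from B3LYP-D3(BJ)/def2-SVP to B3LYP/6-31G(d)//B3LYP-D3(BJ)/def2-SVP raises the barrier, counted from the reactant at its lowest located minimum, by 2.7 kcal/mol. Then the second one: in electronic energy in the gas phase, the change from B3LYP-D3(BJ)/def2-SVP to B3LYP/def2-SVP//B3LYP-D3(BJ)/def2-SVP raises the barrier, counted from the reactant at its lowest located minimum, by 1.1 kcal/mol. The third concerns a triple-zeta basis set: in electronic energy in the gas phase, the change from B3LYP-D3(BJ)/def2-SVP to B3LYP-D3(BJ)/def2-TZVP//B3LYP-D3(BJ)/def2-SVP raises the barrier, counted from the reactant at its lowest located minimum, by 2.3 kcal/mol. Now the final level, with another functional and another basis set: in electronic energy in the gas phase, the change from B3LYP-D3(BJ)/def2-SVP to ωB97X-D/6-311+G(d,p)//B3LYP-D3(BJ)/def2-SVP raises the barrier, counted from the reactant at its lowest located minimum, by 5.2 kcal/mol.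

With the shifts written down, I commit to the barriers themselves. With the saddle point and the minima on both sides kept as optimised at B3LYP-D3(BJ)/def2-SVP, the barrier in electronic energy above the reactant at its lowest located minimum in the gas phase comes to 22.0 kcal/mol at B3LYP-D3(BJ)/def2-SVP, 24.7 kcal/mol at B3LYP/6-31G(d), 23.1 kcal/mol at B3LYP/def2-SVP, 24.3 kcal/mol at B3LYP-D3(BJ)/def2-TZVP and 27.2 kcal/mol at ωB97X-D/6-311+G(d,p).

Now the reaction energies. I keep the same order of levels. The geometry's own level gives a reaction energy of 0.0 kcal/mol in electronic energy between the separate, relaxed molecules of the two sides at B3LYP-D3(BJ)/def2-SVP in the gas phase. Next I write down a reaction energy of 0.0 kcal/mol in electronic energy between the separate, relaxed molecules of the two sides at B3LYP/6-31G(d)//B3LYP-D3(BJ)/def2-SVP in the gas phase. Then comes a reaction energy of 0.0 kcal/mol in electronic energy between the separate, relaxed molecules of the two sides at B3LYP/def2-SVP//B3LYP-D3(BJ)/def2-SVP in the gas phase. The calculation also gives a reaction energy of 0.0 kcal/mol in electronic energy between the separate, relaxed molecules of the two sides at B3LYP-D3(BJ)/def2-TZVP//B3LYP-D3(BJ)/def2-SVP in the gas phase. I close with a reaction energy of 0.0 kcal/mol in electronic energy between the separate, relaxed molecules of the two sides at ωB97X-D/6-311+G(d,p)//B3LYP-D3(BJ)/def2-SVP in the gas phase.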